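What could the forecaster see, and what not? It saw the two reactants, `[H]/N=[C:3](/C)[N:6](C)O` and `C[CH2:4]C`, the two products, `[H]/N=[C:3](/C)[CH:4](C)C` and `C[NH:6]O`, and the four bonds that change. It saw no length, no bond order and no energy of the saddle point. From the drawings alone this much can be read: C4-C3 forms and H4-N6 forms, while C4-H4 breaks and N6-C3 breaks, and the four reacting atoms close a ring of four at the transition state.

How did the forecaster get from there to an estimate of the barrier? The forecaster reasoned that the C4-H4 bond of the alkane is strong and non-polar. It reasoned that a ring of four atoms would give poor orbital overlap, so the barrier should be very high. The forecaster thought that the substituents would help somewhat: the secondary position of C4 should weaken C4-H4, the imine nitrogen on C3 could take up electron density, and the hydroxyl group on N6 should make that nitrogen a better leaving partner. As to the look of the transition state, the forecaster judged the exchange of bonds to be roughly thermoneutral, and it reasoned that the saddle point should therefore be central. It expected C4-H4 to be stretched but not broken there, and it expected the new C4-C3 contact to be long still.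

The saddle point and the energies are the RGD1 data set's: electronic energies at B3LYP-D3/TZVP in the gas phase, each side as the set optimised it, each molecule on its own. The set assigned the saddle point to this reaction with a trained classifier and reports no path followed from it at a DFT level. Bond orders (Wiberg, IAO basis) and IAO charges are ours, at B3LYP-D3(BJ)/def2-SVP on the set's geometries.

What has to be known before anything else is the geometry of the four-membered ring. For the new carbon-carbon contact the optimised structure has a C4-C3 distance of 2.34 Å at the transition state. On that distance, the forecast of 2.15 Å for C4-C3 is 0.19 Å shorter than the calculated value. Next comes the bond from which the hydrogen departs, and here the saddle point shows a C4-H4 distance of 1.64 Å. The forecast of 1.40 Å for C4-H4 is 0.24 Å shorter than the calculated value. The other two sides of the ring complete the geometry with an H4-N6 distance of 1.14 Å and an N6-C3 distance of 1.63 Å.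

Lengths alone do not say how much bonding is present, and for that the bond orders are needed. Among the two forming bonds, the bond order of C4-C3 at the transition state, 0.30, is smaller than that of H4-N6, 0.58. Among the two breaking bonds, the bond order of C4-H4 at the transition state, 0.22, is smaller than that of N6-C3, 0.73. How far has each bond come, counted as a share of its own change? On the hydrogen's two bonds: C4-H4 has made 77% of its change in bond order at the transition state, and H4-N6 has made 63% of its change in bond order. On the two bonds at C3: C4-C3 has made 31% of its change in bond order, and N6-C3 has made 34% of its change in bond order. At the transition state, N6-C3 and C4-C3 are about equally far along. Across the ring as a whole, on average the four forming and breaking bonds stand at 51% of their change in bond order at the transition state. Where that places the saddle point between the two sides: the blind forecast that the transition state would be central holds: this is a central transition state.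

What remains to be asked is the energy. How do the two sides compare? The calculation gives a 6.2 kcal/mol reaction energy. For the back reaction there is a reverse barrier above the separate products that comes to 78.1 kcal/mol. How high is the climb in the forward direction? The computed answer is an 84.3 kcal/mol barrier above the separate reactants. Concerning this height, the blind forecast of 62.0 kcal/mol for the barrier lies 22.3 kcal/mol under the calculated value.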